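Bonds to make in `O=[C:6]=[CH:3]F.N#Cc1cccc([CH:9]=[O:2])c1>>N#Cc1cccc([C@H:9]2[C@@H:3](F)[C:6](=O)[O:2]2)c1`: C3-C9 and C6-O2. Double bonds to give up: C3-C6 and C9-O2. The step drawn here, read from left to right, is a [2+2] cycloaddition of a ketene with a carbonyl compound to a beta-lactone.

The left molecule is fluoroketene. C6 carries a double bond to an unlabelled oxygen and a double bond to C3, and C3 carries one hydrogen and the fluorine. The right molecule is a substituted benzaldehyde: C9 is the aldehyde carbon, with one hydrogen, a double bond to O2 and a bond to the benzene ring. That ring has a cyano group meta to C9. Neither the ring nor the cyano group holds a labelled atom, and both stand unchanged in the product as drawn.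

Two bonds form, and each joins an atom of the ketene to an atom of the aldehyde. C3-C9 is a new carbon-carbon bond, between the fluorine-bearing carbon and the aldehyde carbon. C6-O2 is a new carbon-oxygen bond, between the ketene's carbonyl carbon and the aldehyde oxygen. C3-C6 drops to a single bond, and C9-O2 drops to a single bond. The double bond from C6 to its unlabelled oxygen stays.

New in the product is a four-membered ring, running C9, C3, C6, O2. C3 now bears the fluorine and a hydrogen, C9 bears the cyano-substituted benzene ring and a hydrogen, and C6 is the carbonyl carbon of a cyclic ester. C3 and C9 are both stereocentres, each with a defined configuration as drawn.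

Counted from the separated molecules: electronic energies, gas phase, geometries from B3LYP-D3(BJ)/def2-SVP throughout. This step's barrier reads 7.9 kcal/mol at B3LYP-D3(BJ)/def2-SVP and 13.1 kcal/mol at ωB97M-V/def2-TZVP, a move by +5.2 kcal/mol. Of its class 357 steps are computed alike: for them that move has a median of +4.8 kcal/mol, and eight of ten lie between +3.5 kcal/mol and +6.6 kcal/mol: this step lies inside that span. Add the class's median to a barrier at B3LYP-D3(BJ)/def2-SVP: in eight of ten or more of these steps the sum lay within 1.8 kcal/mol of the barrier at ωB97M-V/def2-TZVP; on a next step of the class allow for as much. Held against this step: the sum, 12.7 kcal/mol, lies 0.4 kcal/mol from the barrier at ωB97M-V/def2-TZVP, 13.1 kcal/mol: inside the allowance.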